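Take the drawing first. The azide `[N-]=[N+]=Nc1cccc(F)c1` stays the same in both reactions, and it meets a terminal alkene: `C=CCC#N` in the cyanomethyl member, `C=COC(C)=O` in the acetoxy member. Here is the cyanomethyl reaction with its labels: `Fc1cccc([N:9]=[N+:6]=[N-:8])c1.N#CC[CH:4]=[CH2:7]>>N#CC[C@H:4]1[N:8]=[N:6][N:9](c2cccc(F)c2)[CH2:7]1`. Where do you find the reacting atoms? N9 carries the aryl ring, N8 is the terminal nitrogen of the azide, C7 is the methylene end of the alkene, and C4 is the carbon that bears the group. Two bonds form, N9-C7 and N8-C4, and the product has a ring of five atoms. So what has been changed? The group on C4, an atom that gains a bond. In one member a methylene stands between C4 and the cyano group; in the other the ester oxygen is joined straight to C4.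

What would you guess from these structures alone? The forecaster reasoned that the ester oxygen would conjugate with the double bond and make C7 the nucleophilic end. It expected that oxygen to stabilise positive charge building at C4. The forecaster pictured the cyano group as insulated from the double bond by its methylene. That alkene should gain little from either orbital pairing. The forecaster concluded that the acetoxy member would have the lower barrier, and it guessed a figure for the gap.

What follows is electronic energy at ωB97M-V/def2-TZVP on geometries from B3LYP-D3(BJ)/def2-SVP in the gas phase, with each barrier counted from the separated molecules, wherever nothing else is named. As for the two barriers, the blind forecast that the acetoxy member would have the lower barrier does not hold: the barrier in electronic energy above the separated molecules at ωB97M-V/def2-TZVP//B3LYP-D3(BJ)/def2-SVP in the gas phase for the cyanomethyl member, 18.4 kcal/mol, is lower than that for the acetoxy member, 21.7 kcal/mol. The gap next: the blind forecast of 2.5 kcal/mol for the gap by which the acetoxy member would lie below the other, both barriers taken in electronic energy above the separated molecules at ωB97M-V/def2-TZVP//B3LYP-D3(BJ)/def2-SVP in the gas phase, came out 5.8 kcal/mol too large. In the calculation itself, the barrier in electronic energy above the separated molecules at ωB97M-V/def2-TZVP//B3LYP-D3(BJ)/def2-SVP in the gas phase of the acetoxy member lies 3.3 kcal/mol above that of the cyanomethyl member.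

Now to each transition state. Charges are IAO charges and bond orders are Wiberg bond orders in the IAO basis, at B3LYP-D3(BJ)/def2-SVP. The changed group sits on C4, and N8-C4 is the new bond at that carbon. Its partner is N9-C7. How far has each come, and what do the two nitrogens carry? The two members are about the same in the share of its change in bond order that N9-C7 has made, the share of its change in bond order that N8-C4 has made, the charge on N9 and the charge on N8, all at the transition state. Where on the path do you stand? The transition state is early in both members.

What about C4 itself? The charge on C4 at the transition state of the acetoxy member, 0.04 e, is more positive than that at the transition state of the cyanomethyl member, -0.14 e. The methylene end shows C7 with a charge of -0.25 e at the transition state of the cyanomethyl member, set beside C7 with a charge of -0.27 e at the transition state of the acetoxy member.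

Where does the step end? The reaction energy in electronic energy between the separate, relaxed molecules of the two sides at ωB97M-V/def2-TZVP//B3LYP-D3(BJ)/def2-SVP in the gas phase for the cyanomethyl member, -31.4 kcal/mol, and that for the acetoxy member, -31.0 kcal/mol, are about the same.

One more pair of barriers to set beside these: the barrier in electronic energy above the separated molecules at B3LYP-D3(BJ)/def2-SVP in the gas phase for the cyanomethyl member, 12.3 kcal/mol, is lower than that for the acetoxy member, 15.5 kcal/mol.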